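`[OH+]=C([CH:7]=[CH2:9])/[CH:6]=[CH:4]/C(F)(F)F`

One new bond has to be made here: C9-C4, joining the two ends of the chain. Nothing has to break outright. C9-C7 drops to a single bond, and C6-C4 drops to a single bond as well. Writing the two sides down so I can see them: the reactant is `[OH+]=C([CH:7]=[CH2:9])/[CH:6]=[CH:4]/C(F)(F)F` and the product is `OC1=[CH:6][C@@H:4](C(F)(F)F)[CH2:9][CH+:7]1`. The product is a five-membered ring.

Who sits where? C9 is a methylene end. C4 carries one hydrogen and the trifluoromethyl group. C6 and C7 both hang on the carbon bearing the hydroxyl group. The positive charge is drawn on oxygen in the reactant and on C7 in the product, and the carbon bearing the hydroxyl group ends up double-bonded to C6, while its double bond to oxygen drops to a single bond.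

Things to settle: is this one event or a sequence? How far has C9-C4 closed at the saddle point, and have the two old double bonds moved at the same pace? What happens to the charge at the two chain ends? Then how high is the climb, and where does the step finish?

Sequence: along the path the bonds change in one stage. The optimised saddle point has a single imaginary frequency of 390i cm-1. Its geometry shows C9-C4 measuring 2.11 Å at the transition state, and the path ends with C9-C4 measuring 1.53 Å at the product end of the path.

Now the bonding. Note for later: the bond orders are of Wiberg's kind, in the IAO basis and the charges are IAO charges, at B3LYP-D3(BJ)/def2-SVP. The saddle point has a C9-C4 bond order of 0.43 at the transition state, alongside a C9-C7 bond order of 1.46 and a C6-C4 bond order of 1.42. C9-C4 has made 41% of its change in bond order. Placing it on the path, this is a central transition state.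

Do the chain ends pick up or give up electrons as they meet? The calculation places -0.13 e on C9 at the reactant end of the path and -0.17 e on C9 at the transition state. At the other end it places -0.06 e on C4 at the reactant end of the path and -0.09 e on C4 at the transition state.

Now the height of the climb. Convention for these notes: barriers are counted from the reactant at its lowest located minimum; unless something else is named they are given in electronic energy, in the gas phase, at ωB97M-V/def2-TZVP//B3LYP-D3(BJ)/def2-SVP. How much does the height depend on the functional? Keeping the structures of the saddle point and of the minima on both sides as B3LYP-D3(BJ)/def2-SVP gave them, the barrier in electronic energy above the reactant at its lowest located minimum in the gas phase is 21.7 kcal/mol at B3LYP-D3(BJ)/def2-SVP, 22.5 kcal/mol at B3LYP/6-31G(d), 21.6 kcal/mol at B3LYP-D3(BJ)/def2-TZVP, 18.3 kcal/mol at PBE0-D3(BJ)/def2-TZVP and 20.3 kcal/mol at ωB97M-V/def2-TZVP.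

Does a continuum of acetonitrile change the climb? Going from the gas phase to the SMD (solvation model based on density) continuum model of acetonitrile at B3LYP-D3(BJ)/def2-SVP, in electronic energy, lowers the barrier, counted from the reactant at its lowest located minimum, by 2.4 kcal/mol. With the other model, going from the gas phase to a conductor-like polarizable continuum model of acetonitrile at B3LYP-D3(BJ)/def2-SVP, in electronic energy, moves the barrier, counted from the reactant at its lowest located minimum, by 0.8 kcal/mol, which counts as about the same.

And where does the step finish? Closing the ring comes with a reaction energy in electronic energy between the separate, relaxed molecules of the two sides at ωB97M-V/def2-TZVP//B3LYP-D3(BJ)/def2-SVP in the gas phase that comes to -4.1 kcal/mol.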